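`C/[N:6]=[N+:9](/[O-:4])[C:3](C)=O`

How far does the barrier of this acetyl shift depend on the calculation behind it, and what do I allow for on a next step of its kind?

Let us start with what is drawn, which is a methyl group on N6 and an acetyl group on N9 in `C/[N:6]=[N+:9](/[O-:4])[C:3](C)=O>>C/[N:6]=[N:9]/[O:4][C:3](C)=O`. A class here gathers steps in which the same bonds change; in this step a carbon-oxygen bond forms and a carbon-nitrogen bond breaks; its fellow members are steps that start from one molecule, from a public data set, recomputed here. Of a structure only the changing bonds, and which of them have an atom in common, decide on membership; 10 non-hydrogen atoms is the largest member's size.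

Now look closely at the reactant, `C/[N:6]=[N+:9](/[O-:4])[C:3](C)=O`. N9 has three neighbours: N6 through a double bond, O4 through a single bond, and C3 of the acetyl group. The formal positive charge stands on N9 and the formal negative charge on O4, which has N9 as its one neighbour. Besides N9, C3 carries a methyl group and a doubly bonded oxygen atom. Two bonds are at stake. C3-N9 breaks and C3-O4 forms, so the acetyl group passes from a nitrogen atom to the oxygen atom bonded to that nitrogen. At the saddle point the reacting atoms C3, O4 and N9 form a three-membered ring, and N6 lies outside it. What is new in the product, `C/[N:6]=[N:9]/[O:4][C:3](C)=O`, is the carbon-oxygen bond: O4 now bears the acetyl group, N9 has two neighbours, O4 and N6, and neither atom carries a formal charge.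

Counted from the minimum at the reactant end of the path: electronic energies, gas phase, geometries from B3LYP-D3(BJ)/def2-SVP throughout. From B3LYP-D3(BJ)/def2-SVP to ωB97M-V/def2-TZVP this step's barrier goes from 20.5 kcal/mol to 19.2 kcal/mol: by -1.3 kcal/mol. Eight of ten of the 145 steps of its class computed alike show a move between -2.4 kcal/mol and +2.8 kcal/mol, with a median of +0.6 kcal/mol: this step lies inside that span. A median move of +0.6 kcal/mol is less than the scatter around it: the allowance counts for more than the median; for a next step computed alike expect the barrier at ωB97M-V/def2-TZVP within 3.0 kcal/mol of its barrier at B3LYP-D3(BJ)/def2-SVP plus the class's median: the sum lay that near in eight of ten or more of the steps counted. This step's own barriers, 20.5 kcal/mol at B3LYP-D3(BJ)/def2-SVP and 19.2 kcal/mol at ωB97M-V/def2-TZVP, differ by 1.3 kcal/mol; with the median added the sum reads 21.1 kcal/mol and misses by 1.9 kcal/mol: within the allowance; here the barrier at B3LYP-D3(BJ)/def2-SVP taken as it is lies nearer than the sum. The 145 steps counted include this step.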